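`Fc1c(F)c(F)c([C:5]#[CH:9])c(F)c1F.C1CO[BH:7]O1`

Notes to self, one saddle point and its several barriers. Start with the drawing. A phenyl ring with five fluorines is bonded to C5, one end of a carbon-carbon triple bond. The other end, C9, carries only its own hydrogen. The second molecule is a five-membered ring made of one boron, two oxygens and two carbons. In that ring, B7 is bonded to both oxygens and to H7, and H7 is the only hydrogen on boron.

The reaction as drawn: `Fc1c(F)c(F)c([C:5]#[CH:9])c(F)c1F.C1CO[BH:7]O1>>Fc1c(F)c(F)c(/[CH:5]=[CH:9]/[B:7]2OCCO2)c(F)c1F`

Reading across the arrow, C9-B7 forms, C5-H7 forms and B7-H7 breaks. C5 and C9 are joined by a triple bond on the left and a double bond on the right. The fluorinated ring stays on C5, the hydrogen of C9 stays on C9, and both oxygens stay on B7. Boron and the migrating hydrogen therefore end up on neighbouring carbons.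

The step drawn here, read from left to right, is a hydroboration of an alkyne by a free monomeric borane, boron and hydrogen adding to one side over four centres.

Open points for later me: how high is the saddle point, and counted from where? How far apart do the possible starting points lie? What happens to the number when the structures stay put and the method changes? And where does the step end up?

For the numbers, unless something else is named, barriers are counted from the separated molecules and given in electronic energy, in the gas phase, at ωB97M-V/def2-TZVP//B3LYP-D3(BJ)/def2-SVP. For this saddle point the calculation finds a barrier that comes to 38.3 kcal/mol in electronic energy above the separated molecules at ωB97M-V/def2-TZVP//B3LYP-D3(BJ)/def2-SVP in the gas phase.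

That count starts with the two molecules apart. There is a second place to start. The same saddle point carries a barrier that comes to 43.5 kcal/mol in electronic energy above the complex of the two partners at ωB97M-V/def2-TZVP//B3LYP-D3(BJ)/def2-SVP in the gas phase. Counted from the complex of the two partners the barrier in electronic energy at B3LYP-D3(BJ)/def2-SVP in the gas phase is 8.1 kcal/mol higher than counted from the separated molecules. One caution: in a basis of this size each partner borrows the other's basis functions once the two are close, which lowers the complex and the transition state by a few kcal/mol against the separated molecules (basis-set superposition).

Now the second question, with the starting point held at the separated molecules and the optimised structures left alone. Across the methods on hand, keeping the structures of the saddle point and of the minima on both sides as B3LYP-D3(BJ)/def2-SVP gave them, the barrier in electronic energy above the separated molecules in the gas phase is 36.2 kcal/mol at B3LYP-D3(BJ)/def2-SVP, 43.6 kcal/mol at B3LYP/6-31G(d), 37.3 kcal/mol at M06-2X/6-31G(d) and 38.3 kcal/mol at ωB97M-V/def2-TZVP. Next, each shift on its own. Going from B3LYP-D3(BJ)/def2-SVP to B3LYP/6-31G(d)//B3LYP-D3(BJ)/def2-SVP, in electronic energy in the gas phase, raises the barrier, counted from the separated molecules, by 7.4 kcal/mol. Going from B3LYP-D3(BJ)/def2-SVP to M06-2X/6-31G(d)//B3LYP-D3(BJ)/def2-SVP, in electronic energy in the gas phase, raises the barrier, counted from the separated molecules, by 1.1 kcal/mol.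

Last comes the far side of the saddle point, the product with its new boron-carbon bond.

The step shows a reaction energy that comes to -47.8 kcal/mol in electronic energy between the minima at the two ends of the path at B3LYP-D3(BJ)/def2-SVP in the gas phase.

The step has a reaction energy that comes to -46.4 kcal/mol in electronic energy between the minima at the two ends of the path at ωB97M-V/def2-TZVP//B3LYP-D3(BJ)/def2-SVP in the gas phase.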